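What barrier and what transition state belong to the step `C=C/[CH:6]=[N+:1](/C)[CH2-:4].N#CC[CH:2]=[CH2:3]>>C=C[C@@H:6]1[N:1](C)[CH2:4][C@@H:2](CC#N)[CH2:3]1`?

The forecaster could see the structures, the bonds that change, the level, the medium and what was asked, and it could see no number of the calculation. As drawn, from left to right, this step is a 1,3-dipolar cycloaddition of an azomethine ylide to an alkene. Partner A is `C=C/[CH:6]=[N+:1](\[CH2-:4])C`, which bears N1, C4 and C6, and partner B is `[CH2:3]=[CH:2]CC#N`, which bears C2 and C3.

Partner A is drawn with a positive charge on N1 and a negative charge on C4. In partner A, N1 carries a methyl group and stands between C4, a bare methylene end, and C6, which carries a vinyl group. In partner B, C2 is the internal alkene carbon and carries the cyanomethyl arm, while C3 is the terminal methylene. The two bonds that form are C6-C3 and C4-C2. They close a five-membered ring of N1, C4, C2, C3 and C6, and the ring keeps the vinyl group at C6, the methyl group at N1 and the cyanomethyl arm at C2. C6-N1 and C3-C2, both drawn double, each drop to a single bond in the product. The path in question is the endo one, and the reacting atoms form a ring of five atoms at its transition state.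

The forecaster judged the dipole to be electron rich and reasoned that its occupied orbital would govern the step. It expected the cyano group to withdraw only mildly from one carbon away. The forecaster judged that the gap between the two partners should be moderate. From that gap it guessed a definite barrier above the complex. The forecaster reasoned that terminal C3 would pair with C6 and that the vinyl group would give C6 the larger frontier coefficient. It expected C6-C3 to be the shorter forming bond at the transition state. The forecaster thought that the cyanomethyl arm on internal C2 would push back the approach of C4. It concluded that C4-C2 should stay noticeably longer. The forecaster reasoned that the step would be strongly exothermic since two pi bonds would become two sigma bonds. It concluded that the forming bonds would still be long at the transition state and that the transition state would be early.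

The level is M06-2X/def2-TZVP//B3LYP-D3(BJ)/def2-SVP in the gas phase and the energies are given in electronic energy, unless something else is named; a barrier is counted from the complex of the two partners. The answer starts from the frontier orbitals, where the calculation places the HOMO of partner A at -4.2 eV at B3LYP-D3(BJ)/def2-SVP and the LUMO of partner A at -0.9 eV at B3LYP-D3(BJ)/def2-SVP. Partner B has the HOMO of partner B at -7.9 eV at B3LYP-D3(BJ)/def2-SVP and the LUMO of partner B at -0.5 eV at B3LYP-D3(BJ)/def2-SVP. Across the two partners, the gap from the HOMO of partner A to the LUMO of partner B at B3LYP-D3(BJ)/def2-SVP, 3.7 eV, is smaller than the gap from the HOMO of partner B to the LUMO of partner A at B3LYP-D3(BJ)/def2-SVP, 7.0 eV. From the complex to the ring, along the path the bonds change in one stage. The step as a whole comes with a reaction energy of -58.0 kcal/mol in electronic energy between the minima at the two ends of the path at M06-2X/def2-TZVP//B3LYP-D3(BJ)/def2-SVP in the gas phase. As for the height of the climb, keeping the structures of the saddle point and of the minima on both sides as B3LYP-D3(BJ)/def2-SVP gave them, the barrier in electronic energy above the complex of the two partners in the gas phase is 5.2 kcal/mol at B3LYP-D3(BJ)/def2-SVP, 7.0 kcal/mol at B3LYP/6-31G(d), 6.6 kcal/mol at B3LYP-D3(BJ)/def2-TZVP, 5.8 kcal/mol at ωB97M-V/def2-TZVP and 6.5 kcal/mol at M06-2X/def2-TZVP. The blind forecast of 12.0 kcal/mol for the barrier in electronic energy above the complex of the two partners at M06-2X/def2-TZVP//B3LYP-D3(BJ)/def2-SVP in the gas phase lies 5.5 kcal/mol over the calculated value.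

The geometry of the saddle point comes next, and the optimised structure has C6-C3 at 2.46 Å at the transition state. The forecast of 2.22 Å for C6-C3 is 0.24 Å shorter than the calculated value. At the new bond to the carbon that bears the cyanomethyl arm, the same structure shows C4-C2 at 2.33 Å. The forecast of 2.35 Å for C4-C2 is 0.02 Å longer than the calculated value and counts as a hit. The guess that C6-C3 would be the shorter forming bond does not hold: C4-C2 is the shorter one at the transition state. The finished ring has C6-C3 at 1.55 Å at the product end of the path and C4-C2 at 1.54 Å.

By bond order is meant the Wiberg bond order in the IAO basis, by charge the IAO charge, at B3LYP-D3(BJ)/def2-SVP. On this scale the saddle point shows a C6-C3 bond order of 0.27 at the transition state and a C4-C2 bond order of 0.31. Among the bonds already present in the partners, the computed structure has a C6-N1 bond order of 1.26, a C3-C2 bond order of 1.61 and an N1-C4 bond order of 1.32. Between the two molecules, partner A has given up 0.16 e of charge at the transition state, and partner B has taken up 0.16 e of charge at the transition state. Bond by bond, C6-C3 stands at 25% of its change in bond order at the transition state, and C4-C2 stands at 29% of its change in bond order. The two forming bonds have made 27% of their change in bond order on average. The blind forecast that the transition state would be early holds: the transition state is early.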